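Notes to self on the methyl shift in `C=C(C)[N@H+:9]([CH3:7])[O-:5]`. Start with what is drawn. N9 carries four things: the oxide oxygen O5, the methyl carbon C7, one hydrogen, and the isopropenyl group. N9 has the formal positive charge, O5 the formal negative one, and the two are directly bonded. C7 and O5 are both attached to N9 and are not bonded to each other.

The product is `C=C(C)[NH:9][O:5][CH3:7]`. Here C7 sits on O5, the formal charges are gone, and N9 keeps its hydrogen and the isopropenyl group. Labelled, the whole thing is `C=C(C)[N@@H+:9]([O-:5])[CH3:7]>>C=C(C)[NH:9][O:5][CH3:7]`. Two bonds change: C7-N9 breaks and C7-O5 forms. The methyl group moves from one atom to its direct neighbour, and the nitrogen-oxygen bond stays in place on both sides as drawn.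

Questions to carry along. How high is the barrier for this shift? What does the reaction energy come to? And how does each number look when the level is changed while the structures are kept?

Convention for everything below: energies are given in electronic energy at B3LYP-D3(BJ)/def2-SVP in the gas phase, unless something else is named, and a barrier is counted from the minimum at the reactant end of the path. All other levels are single points on those optimised structures.

For the barriers, with the saddle point and the minima on both sides kept as optimised at B3LYP-D3(BJ)/def2-SVP, the barrier in electronic energy above the minimum at the reactant end of the path in the gas phase comes to 53.7 kcal/mol at B3LYP-D3(BJ)/def2-SVP, 53.0 kcal/mol at B3LYP/def2-SVP and 58.5 kcal/mol at M06-2X/def2-TZVP.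

Now the reaction energies, taken in the same order of levels. At the geometry's own level the calculation finds a reaction energy in electronic energy between the minima at the two ends of the path at B3LYP-D3(BJ)/def2-SVP in the gas phase that comes to -23.1 kcal/mol. Next comes a reaction energy in electronic energy between the minima at the two ends of the path at B3LYP/def2-SVP//B3LYP-D3(BJ)/def2-SVP in the gas phase that comes to -24.6 kcal/mol. The third level has a reaction energy in electronic energy between the minima at the two ends of the path at M06-2X/def2-TZVP//B3LYP-D3(BJ)/def2-SVP in the gas phase that comes to -19.3 kcal/mol.

Last, the shifts of the barrier against the geometry's own level. For the second level, in electronic energy in the gas phase, the change from B3LYP-D3(BJ)/def2-SVP to B3LYP/def2-SVP//B3LYP-D3(BJ)/def2-SVP moves the barrier, counted from the minimum at the reactant end of the path, by 0.7 kcal/mol, which counts as about the same. For the third, in electronic energy in the gas phase, the change from B3LYP-D3(BJ)/def2-SVP to M06-2X/def2-TZVP//B3LYP-D3(BJ)/def2-SVP raises the barrier, counted from the minimum at the reactant end of the path, by 4.8 kcal/mol.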